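`Brc1ccc(-[n:5]2[n:1][n:7][c:4](-c3ccccc3)[n:8]2)cc1`

Take the five-membered ring at the centre of this molecule, everyone. Which groups sit on it? N5 carries a bromophenyl group, with the bromine para to the point of attachment; C4 carries a plain phenyl group; N1, N7 and N8 carry nothing at all. Four of the ring atoms are nitrogens and one is a carbon, so you are looking at a tetrazole with its two aryl groups on N5 and C4. Here is the reaction with its labels: `Brc1ccc(-[n:5]2[n:1][n:7][c:4](-c3ccccc3)[n:8]2)cc1>>Brc1ccc([N-:5][N+:8]#[C:4]c2ccccc2)cc1.[N:1]#[N:7]`.

Walk round the ring with me. From N5 you step to N1, then to N7, then to C4, then to N8, and from N8 back to N5. What stands on the right of the arrow? Two species: a small molecule built from N1 and N7 alone, and a chain that keeps both aryl groups. Where do N1 and N7 sit in the ring? They are neighbours, and neither carries a group, so they can leave as one unit, as dinitrogen. What has to go for that? Each of them holds one link to the rest of the ring, so two bonds break: N5-N1 and C4-N7. The link between N1 and N7 stays, and it stands as a triple bond in dinitrogen.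

And what remains of the ring? N5, N8 and C4 in a row, with N5-N8 still in place. N5 keeps the bromophenyl group and is drawn with a negative formal charge, N8 is drawn with a positive formal charge, and a triple bond joins N8 to C4, which keeps its phenyl group. The whole change is written as one step, with one saddle point between the two sides. How high is that saddle point, counted from the closed ring?

No structure was relaxed in a solvent: each number there rests on single points at the gas-phase geometries and is set against the gas phase; energies are electronic, at B3LYP-D3(BJ)/def2-SVP, the barrier counted from the minimum at the reactant end of the path; 0.5 kcal/mol or less counts as about the same. For this ring opening the calculation finds a barrier of 38.0 kcal/mol in the gas phase. In the conductor-like model acetonitrile raises the barrier by 1.2 kcal/mol and toluene raises it by 0.7 kcal/mol. In SMD acetonitrile raises the barrier by 2.2 kcal/mol and toluene raises it by 1.6 kcal/mol. Between the conductor-like model and SMD the barrier differs most for acetonitrile: by 1.0 kcal/mol, SMD's being the higher. By charge is meant the IAO charge. The labelled atoms are the ring atoms of the drawn tetrazole, N5, N1, N7, C4 and N8; at them C4-N7 and N5-N1 break, and C4-N8 and N1-N7 stand as triple bonds in the products as drawn. At the transition state the labelled atoms bear 0.53 e less charge, signs aside, than at the reactant end of the path. Take 100 steps computed alike whose labelled atoms bear over 0.10 e less charge, signs aside, at the transition state: acetonitrile in the conductor-like model lowers the barrier in 31 of them, leaves it about the same in 35 and raises it in 34; this step is among the 34 with the higher barrier; in SMD acetonitrile raises this step's barrier.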